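The forecaster thought first of methane, on seeing `C` set beside `O=CCC=C(O)O`. The forecaster judged that the methane carbon-hydrogen bond would be the decisive cost of the step. It reasoned that methane offers nothing to steady a partial charge on its carbon while that bond loosens. The forecaster concluded that the bond should be stretched a good deal at the saddle point. The proton between the two oxygens was thought to be the easy part, and the forecaster pictured it somewhere between them with the new oxygen-hydrogen bond still stretched. The forecaster argued that methane would have to be heavily deformed, and that the carbon-carbon bond should be well advanced, before any stabilisation could come. From there it expected a late transition state and a very high barrier.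

Let us put the structures on the board ourselves. The labelled reaction is `O[C:7]([OH:2])=[CH:1]C[CH:6]=[O:4].[CH4:10]>>O[C:7](=[O:2])[CH2:1]C[CH:6]([OH:4])[CH3:10]`. We count three new bonds. C1-H10 forms, C6-C10 forms, and O4-H2 forms. Two bonds go in exchange: C10-H10 breaks and O2-H2 breaks. In the drawing C6-O4 drops to a single bond, C7-O2 rises to a double bond, and C1-C7 drops to a single bond. The reacting atoms close a ring of eight at the transition state, and the product side is one molecule, `CC(O)CCC(=O)O`.

Now the geometry of that ring. The calculation gives C1-H10 at 1.51 Å and C6-C10 at 2.18 Å and O4-H2 at 1.03 Å and C10-H10 at 1.33 Å and O2-H2 at 1.52 Å at the transition state. Before we read bond orders we fix what they mean: charges are IAO charges and bond orders are Wiberg bond orders in the IAO basis, at B3LYP-D3(BJ)/def2-SVP on the data set's geometries. For the proton between the oxygens, O2-H2 stands at 78% of its change in bond order at the transition state, and O4-H2 stands at 76% of its change in bond order. On these two bonds to H2, O2-H2 and O4-H2 are about equally far along at the transition state. We turn to the methane fragment. There C10-H10 stands at 49% of its change in bond order at the transition state. For the two bonds that take up its parts, C1-H10 stands at 39% of its change in bond order, and C6-C10 stands at 37% of its change in bond order. Setting the proton against the new carbon-carbon bond, at the transition state, O4-H2 is further along than C6-C10. Over the whole ring, the several forming and breaking bonds have made 56% of their change in bond order on average at the transition state. For the charges on the methane fragment the calculation gives C10 with a charge of -0.59 e and H10 with a charge of 0.19 e.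

What does all this cost? We need a convention for that: energies are given in electronic energy at B3LYP-D3/TZVP in the gas phase, unless something else is named, and a barrier is counted from the separate reactants, each as the data set optimised it on its own. The energies are the RGD1 data set's own, at B3LYP-D3/TZVP; the set assigned the saddle point to this reaction with a trained classifier and reports no path followed from it at a DFT level; bond orders and charges are ours, at B3LYP-D3(BJ)/def2-SVP on the data set's geometries. The calculation gives a barrier of 51.8 kcal/mol in electronic energy at B3LYP-D3/TZVP in the gas phase (above the separate reactants, each as the data set optimised it on its own). For the two sides of the step it gives a reaction energy of -31.5 kcal/mol in electronic energy at B3LYP-D3/TZVP in the gas phase (between the molecules of the two sides, each as the data set optimised it on its own). For the way back it gives a reverse barrier of 83.3 kcal/mol in electronic energy at B3LYP-D3/TZVP in the gas phase (above the product as the data set optimised it on its own).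

We can now go through the guesses one by one. On the height: the blind forecast of 68.0 kcal/mol for the barrier in electronic energy at B3LYP-D3/TZVP in the gas phase (above the separate reactants, each as the data set optimised it on its own) came out 16.2 kcal/mol too high. On the methane bond: the blind forecast of 1.48 Å for C10-H10 at the transition state came out 0.15 Å too long, which counts as a hit. On the proton at its new oxygen: the forecast of 1.20 Å for O4-H2 came out 0.17 Å too long. On the look of the saddle point: the blind forecast that the transition state would be late does not hold: the transition state is central.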